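In `C[C:1]#[N+:5][CH2-:6].C[Si](C)(C)[C:8]#[CH:2]>>C[Si](C)(C)[C:8]1=[CH:2][C:1](C)=[N:5][CH2:6]1`, two bonds have to be made, C1-C2 and C6-C8, and the drawing shows none that breaks. As drawn, from left to right, this step is a 1,3-dipolar cycloaddition of a nitrile ylide to an alkyne.

The structures say what each end brings. In `[CH2-:6][N+:5]#[C:1]C`, C1 carries a methyl group and is triply bonded to N5, which bears a formal positive charge. N5 is joined to C6, a methylene end with a formal negative charge. In `[CH:2]#[C:8][Si](C)(C)C`, C8 carries the trimethylsilyl group, and C2, the other end of the triple bond, carries a hydrogen. The labels pair these ends: C1 meets C2, and C6 meets C8, so the carbon that bears silicon becomes bonded to the methylene carbon. C2-C8, a triple bond on the left, is drawn as a double bond in `C[C:1]1=[N:5][CH2:6][C:8]([Si](C)(C)C)=[CH:2]1`. The product is a five-membered ring, closed through C1, C2, C8, C6 and N5. There C1 carries its methyl group and is double-bonded to N5, and the formal charges are gone.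

All of this can be read from the drawing. Two questions stay open. How high does the saddle point between these two sides lie, and how far does that number differ from one level of theory to another while the structures stay as they are? The saddle point and the minima on both sides were optimised at B3LYP-D3(BJ)/def2-SVP, and each further level is a single point on those structures. Unless something else is named, barriers are counted from the separated molecules and given in electronic energy, in the gas phase, at B3LYP-D3(BJ)/def2-SVP.

Start with the level that changes the basis set alone: going from B3LYP-D3(BJ)/def2-SVP to B3LYP-D3(BJ)/def2-TZVP//B3LYP-D3(BJ)/def2-SVP, in electronic energy in the gas phase, raises the barrier, counted from the separated molecules, by 1.6 kcal/mol. Next comes another functional on that same basis set: going from B3LYP-D3(BJ)/def2-SVP to PBE0-D3(BJ)/def2-TZVP//B3LYP-D3(BJ)/def2-SVP, in electronic energy in the gas phase, moves the barrier, counted from the separated molecules, by 0.2 kcal/mol: the two values count as about the same. The third single point returns to the basis set of the optimisation and brings in a third functional: going from B3LYP-D3(BJ)/def2-SVP to ωB97X-D/def2-SVP//B3LYP-D3(BJ)/def2-SVP, in electronic energy in the gas phase, raises the barrier, counted from the separated molecules, by 2.4 kcal/mol.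

The barriers themselves remain, in the same order, and the geometry's own level opens the series with a barrier of 3.0 kcal/mol above the separated molecules, in electronic energy at B3LYP-D3(BJ)/def2-SVP in the gas phase. The first single point gives a barrier of 4.6 kcal/mol above the separated molecules, in electronic energy at B3LYP-D3(BJ)/def2-TZVP//B3LYP-D3(BJ)/def2-SVP in the gas phase. The second comes to a barrier of 3.2 kcal/mol above the separated molecules, in electronic energy at PBE0-D3(BJ)/def2-TZVP//B3LYP-D3(BJ)/def2-SVP in the gas phase. For the third, the calculation arrives at a barrier of 5.4 kcal/mol above the separated molecules, in electronic energy at ωB97X-D/def2-SVP//B3LYP-D3(BJ)/def2-SVP in the gas phase.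

What of the two ends of the step, the separate reactants and the separate ring? The geometry's own level yields a reaction energy of -87.9 kcal/mol between the separate, relaxed molecules of the two sides, in electronic energy at B3LYP-D3(BJ)/def2-SVP in the gas phase. The first single point has a reaction energy of -82.3 kcal/mol between the separate, relaxed molecules of the two sides, in electronic energy at B3LYP-D3(BJ)/def2-TZVP//B3LYP-D3(BJ)/def2-SVP in the gas phase. The second comes to a reaction energy of -94.5 kcal/mol between the separate, relaxed molecules of the two sides, in electronic energy at PBE0-D3(BJ)/def2-TZVP//B3LYP-D3(BJ)/def2-SVP in the gas phase. The third closes the series with a reaction energy of -95.6 kcal/mol between the separate, relaxed molecules of the two sides, in electronic energy at ωB97X-D/def2-SVP//B3LYP-D3(BJ)/def2-SVP in the gas phase.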